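`C[C@@H:6](O[C:2](O)=[O:7])[C:3](=O)O`

The ring of four reacting atoms at the saddle point runs from C6 to C2, on to O7, on to C3 and back to C6, in this reaction: `C[C@@H:6](O[C:2](O)=[O:7])[C:3](=O)O>>C[C@H:6]1O[C@@:2]1(O)[O:7][C:3](=O)O`. The bonds that change in this step: a carbon-carbon bond forms, a carbon-oxygen bond forms, a carbon-carbon bond breaks and a carbon-oxygen double bond becomes a single bond; the members of its class, steps that start from one molecule, drawn from two public data sets and recomputed here, share this pattern. Of a structure only the changing bonds, and which of them have an atom in common, decide on membership; 10 non-hydrogen atoms is the largest member's size.

The reactant is one open-chain molecule built on C6, a stereocentre that bears a methyl group, a hydrogen, an oxygen and the carboxylic acid carbon C3. That oxygen links C6 to C2, the carbon of a carbonate unit, which also bears a hydroxyl group and the doubly bonded oxygen O7. C3 carries a doubly bonded oxygen and a hydroxyl group of its own. In the reactant, the path from C3 to O7 runs through C6, the linking oxygen and C2. In the step, C6-C3 breaks, C6-C2 forms, C3-O7 forms, and C2-O7 drops to a single bond. New in the product is a three-membered ring of C6, C2 and the linking oxygen, in which C2 bears the hydroxyl group and O7. O7 now links C2 to C3, and C3 has become the centre of a second carbonate unit, with three oxygens around it.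

The two barriers told here count from the minimum at the reactant end of the path; in this class one molecule passes through the saddle point; all at B3LYP-D3(BJ)/def2-SVP in the gas phase, the geometries and harmonic frequencies too. The energy that vibrations keep at absolute zero, the zero-point energy, differs between starting point and saddle point: that difference is added to the electronic barrier. This step's barrier goes from 95.8 kcal/mol in electronic energy to 92.9 kcal/mol with zero-point energy: by -2.9 kcal/mol. 118 steps counted for the class: a median correction of -2.3 kcal/mol, four in five between -3.8 kcal/mol and -1.5 kcal/mol; this step's correction lies inside that range. Taking 2.3 kcal/mol off the electronic barrier of each of these steps gave the one with zero-point energy to within 1.5 kcal/mol in at least four cases in five: the margin to keep. For this step the median correction gives 93.5 kcal/mol, the computed barrier 92.9 kcal/mol: a gap of 0.6 kcal/mol, inside the margin.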